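We start from the forecaster's opening thought on seeing the structures, and here they are as drawn: `O=C[C@H]1[C@H](C(F)(F)F)[C@@H:8]2[CH:7]=[CH:2][C@H:4]1[N:3]=[N:9]2>>O=C[C@H]1[C@H](C(F)(F)F)[CH:8]=[CH:7][CH:2]=[CH:4]1.[N:3]#[N:9]`. As drawn, from left to right, this step is a retro-Diels-Alder loss of dinitrogen from the bridged adduct of an azine and an alkene or allene.

The forecaster thought of the nitrogen pair at once. It reasoned that the step would have a large driving force, because a nitrogen-nitrogen double bond would become a triple bond in a free and very stable molecule. The forecaster expected the remaining ring to relax into a conjugated diene as well.

Let us read the left side of the board before we follow that thought further. C4 and C8 are the bridgeheads of the bicycle. N3 and N9 span them, with a double bond between the two nitrogens. One carbon bridge holds the double bond between C2 and C7. The other carbon bridge runs through two saturated carbons, the one beside C4 bearing the aldehyde group and the one beside C8 bearing the trifluoromethyl group. Two bonds break, C4-N3 and N9-C8. On the right stand dinitrogen and a carbon ring with the diene running through C8, C7, C2 and C4.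

From the driving force the forecaster went on to the saddle point. It concluded that the transition state should come early, since the products should lie so far below the reactant. The two carbon-nitrogen bonds would need only a moderate stretch before the system committed. The forecaster judged their environments to be similar, and it expected the two to reach much the same length. It assumed that the two substituents would stay out of conjugation until close to the product, but it was mistaken to expect conjugation even there, since they sit on saturated carbons throughout. The forecaster expected them to perturb the barrier only slightly, and it put a value on that barrier from these arguments.

Now we take the structures one at a time, beginning with the bicycle. The optimised reactant has a C4-N3 distance of 1.52 Å at the reactant end of the path and an N9-C8 distance of 1.53 Å.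

At the saddle point we find a C4-N3 distance of 1.82 Å at the transition state. The forecast of 2.02 Å for C4-N3 is 0.20 Å longer than the calculated value. On the other side of the nitrogen bridge stands an N9-C8 distance of 1.81 Å. The forecast of 2.04 Å for N9-C8 is 0.23 Å longer than the calculated value.

Next we ask how far each bond has come. The bond orders are of Wiberg's kind, in the IAO basis and the charges are IAO charges, at B3LYP-D3(BJ)/def2-SVP. The breaking pair shows C4-N3 with a bond order of 0.60 at the transition state and N9-C8 with a bond order of 0.60. The two breaking bonds have made 35% of their change in bond order on average. On the position along the path, the blind forecast that the transition state would be early holds: the transition state is early.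

The other bonds of the step are on the move as well. The nitrogen bridge has N3-N9 with a bond order of 2.32 at the transition state. Within the carbon ring the calculation has C4-C2 with a bond order of 1.25, C8-C7 with a bond order of 1.24 and C7-C2 with a bond order of 1.60.

What does the whole path look like? The path runs in one stage. Along the path C4-N3 and N9-C8 change together, with a synchronicity of 0.99 at the transition state.

Then the charges on the four atoms of the breaking bonds, each in its two places. At C4 we see a charge of -0.05 e on C4 at the reactant end of the path, then a charge of -0.07 e on C4 at the transition state. N3 carries a charge of -0.10 e on N3 at the reactant end of the path, then a charge of -0.08 e on N3 at the transition state. N9 has a charge of -0.09 e on N9 at the reactant end of the path, then a charge of -0.06 e on N9 at the transition state. C8 shows a charge of -0.06 e on C8 at the reactant end of the path, then a charge of -0.07 e on C8 at the transition state.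

That leaves the energies. Unless something else is named, an energy here is an enthalpy at B3LYP-D3(BJ)/def2-TZVP on geometries from B3LYP-D3(BJ)/def2-SVP in the gas phase and a barrier is counted from the minimum at the reactant end of the path. Over the whole step the calculation arrives at a -44.8 kcal/mol reaction energy in enthalpy between the minima at the two ends of the path at B3LYP-D3(BJ)/def2-TZVP//B3LYP-D3(BJ)/def2-SVP in the gas phase. For the climb to the saddle point we have a barrier of 3.2 kcal/mol in enthalpy above the minimum at the reactant end of the path at B3LYP-D3(BJ)/def2-TZVP//B3LYP-D3(BJ)/def2-SVP in the gas phase. The blind forecast of 22.0 kcal/mol for the barrier in enthalpy above the minimum at the reactant end of the path at B3LYP-D3(BJ)/def2-TZVP//B3LYP-D3(BJ)/def2-SVP in the gas phase lies 18.8 kcal/mol over the calculated value.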